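`CC(=O)[C:8](C)=[N+:6]=[N-:3].CCC[C:9]#[C:7]C`

The ring of reacting atoms at the saddle point has five members, C8, N6, N3, C9 and C7, in the step `CC(=O)[C:8](C)=[N+:6]=[N-:3].CCC[C:9]#[C:7]C>>CCC[C:9]1=[C:7](C)[C@:8](C)(C(C)=O)[N:6]=[N:3]1`. The step drawn here, read from left to right, is a 1,3-dipolar cycloaddition of a diazo compound to an alkyne. In the diazo compound `CC(=O)[C:8](C)=[N+:6]=[N-:3]`, C8 carries a methyl group and an acetyl group and is bonded to N6, which is bonded in turn to the terminal N3. In the alkyne `C[C:7]#[C:9]CCC`, C7 carries a methyl group and C9 a propyl group. Reading across the arrow, two bonds form, C8-C7 and N3-C9. C8-N6 drops to a single bond, and C7-C9, drawn triple on the left, is drawn double on the right. The product `CCC[C:9]1=[C:7](C)[C@:8](C)(C(C)=O)[N:6]=[N:3]1` holds a ring of five atoms, in which C8 bears both the methyl group and the acetyl group.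

The saddle point and the minima on both sides were optimised at B3LYP-D3(BJ)/def2-SVP in the gas phase. Every other level in this discussion is a single-point energy on those structures. How high does the barrier stand for this one saddle point? And how far does that number differ from one level to another? Unless something else is named, an energy here is an electronic energy at B3LYP-D3(BJ)/def2-SVP in the gas phase and a barrier is counted from the separated molecules.

Two of the other levels share one basis set, and they come here in turn. Set against B3LYP-D3(BJ)/def2-SVP, B3LYP/6-31G(d)//B3LYP-D3(BJ)/def2-SVP raises the barrier, counted from the separated molecules, by 7.8 kcal/mol; both barriers are in electronic energy in the gas phase. Set against B3LYP-D3(BJ)/def2-SVP, B3LYP-D3(BJ)/6-31G(d)//B3LYP-D3(BJ)/def2-SVP lowers the barrier, counted from the separated molecules, by 1.4 kcal/mol; both barriers are in electronic energy in the gas phase. The remaining two levels share a second basis set. Set against B3LYP-D3(BJ)/def2-SVP, B3LYP-D3(BJ)/def2-TZVP//B3LYP-D3(BJ)/def2-SVP raises the barrier, counted from the separated molecules, by 3.1 kcal/mol; both barriers are in electronic energy in the gas phase. Set against B3LYP-D3(BJ)/def2-SVP, ωB97X-D/def2-TZVP//B3LYP-D3(BJ)/def2-SVP raises the barrier, counted from the separated molecules, by 6.6 kcal/mol; both barriers are in electronic energy in the gas phase.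

Now the barriers themselves, in that same order, headed by the value for the level of the geometry. Keeping the structures of the saddle point and of the minima on both sides as B3LYP-D3(BJ)/def2-SVP gave them, the barrier in electronic energy above the separated molecules in the gas phase is 14.8 kcal/mol at B3LYP-D3(BJ)/def2-SVP, 22.6 kcal/mol at B3LYP/6-31G(d), 13.4 kcal/mol at B3LYP-D3(BJ)/6-31G(d), 17.9 kcal/mol at B3LYP-D3(BJ)/def2-TZVP and 21.4 kcal/mol at ωB97X-D/def2-TZVP.

The reaction energies of the drawn step remain, from the separated reactants to the product. The starting entry is a -47.1 kcal/mol reaction energy between the separate, relaxed molecules of the two sides, in electronic energy at B3LYP-D3(BJ)/def2-SVP in the gas phase. On the first basis set of the comparison there stands a -39.5 kcal/mol reaction energy between the separate, relaxed molecules of the two sides, in electronic energy at B3LYP/6-31G(d)//B3LYP-D3(BJ)/def2-SVP in the gas phase, and next to it comes a -49.8 kcal/mol reaction energy between the separate, relaxed molecules of the two sides, in electronic energy at B3LYP-D3(BJ)/6-31G(d)//B3LYP-D3(BJ)/def2-SVP in the gas phase. On the second basis set the calculation has a -41.1 kcal/mol reaction energy between the separate, relaxed molecules of the two sides, in electronic energy at B3LYP-D3(BJ)/def2-TZVP//B3LYP-D3(BJ)/def2-SVP in the gas phase, and the last entry is a -48.3 kcal/mol reaction energy between the separate, relaxed molecules of the two sides, in electronic energy at ωB97X-D/def2-TZVP//B3LYP-D3(BJ)/def2-SVP in the gas phase.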